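A: On seeing the structures, the forecaster thought of a shift of the hydroxyl group from one carbon to another. Here is the step: `C=[C:3]=[C:4](N)[C:7](C)(N)[OH:9]>>C=[C:3]([OH:9])/[C:4](N)=[C:7](\C)N`.

B: Let me read it off the drawing. In the reactant `C=[C:3]=[C:4](N)[C:7](C)(N)[OH:9]` the oxygen O9 sits on C7, which also bears a methyl group and an amino group. C4 bears an amino group and is doubly bonded to C3.

A: Yes. Between reactant and product C7-O9 breaks and C3-O9 forms. In the product `C=[C:3]([OH:9])/[C:4](N)=[C:7](\C)N` the hydroxyl group stands on C3. C4-C3 drops to a single bond, and C4-C7 rises to a double bond.

B: So the reacting atoms C3, C4, C7 and O9 make a ring of four at the saddle point. What did the forecaster make of that?

A: The forecaster reasoned that a four-membered shift should be costly, because the oxygen would have to bond to two carbons at once with poor orbital alignment.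

B: And what would ease it?

A: The forecaster argued that the amino group on C7 would take up positive charge as the bond to oxygen stretches. It reasoned that the amino group on C4 would help with the negative character developing at C3 and C4, but this is probably mistaken, as an amino group is a π donor, suited to stabilising positive rather than negative charge. In the forecaster's view the gas phase would reward such charge separation only in part.

B: What about the two lengths?

A: The forecaster judged that C7 would be the more ionisable carbon, so the breaking bond should be stretched at least as far as the forming one is advanced. It expected the two lengths to lie close to each other, with the forming one slightly the longer.

B: And the position of the transition state?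

A: The forecaster expected the product to lie below the reactant, which should pull the transition state toward the reactant. It thought that the need for much bond exchange would offset this, so it guessed central.

B: Now the geometry of the calculation.

A: The saddle point shows C7-O9 at 2.10 Å and C3-O9 at 2.02 Å at the transition state. The guess that the forming bond would be slightly the longer does not hold: it is the shorter of the two.

B: Before bond orders, a word on what they mean.

A: A convention: by bond order is meant the Wiberg bond order in the IAO basis, by charge the IAO charge, at B3LYP-D3(BJ)/def2-SVP on the data set's geometries. The calculation gives a C7-O9 bond order of 0.33 at the transition state and a C3-O9 bond order of 0.36. On how much each has changed: C7-O9 has made 67% of its change in bond order, and C3-O9 has made 34% of its change in bond order.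

B: And the average?

A: The calculation says that on average the two forming and breaking bonds stand at 50% of their change in bond order. The carbon skeleton shows a C4-C7 bond order of 1.10 and a C4-C3 bond order of 1.59.

B: Did charge separate?

A: The calculation gives a charge of 0.30 e on C7 and a charge of -0.71 e on O9.

B: Then the energies. What is the convention?

A: For what comes next, unless something else is named, an energy here is an electronic energy at B3LYP-D3/TZVP in the gas phase, and a barrier is counted from the reactant as the data set optimised it on its own. The saddle point and the energies, at B3LYP-D3/TZVP, come from the RGD1 data set, which assigned the saddle point to this reaction with a trained classifier and reports no path followed from it at a DFT level; ours, on the data set's geometries, are the bond orders and charges, at B3LYP-D3(BJ)/def2-SVP. The data set lists this step in the opposite direction: the side told here as the reactant is the one that it lists as the product, and the barrier told here is counted from the data set's own energies of the saddle point and of that side.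

B: How high is the barrier?

A: The calculation gives a 47.8 kcal/mol barrier in electronic energy at B3LYP-D3/TZVP in the gas phase (above the reactant as the data set optimised it on its own).

B: And the balance between the two sides?

A: The calculation gives a reaction energy in electronic energy at B3LYP-D3/TZVP in the gas phase (between the molecules of the two sides, each as the data set optimised it on its own) that comes to -16.9 kcal/mol. The way back has a 64.7 kcal/mol reverse barrier in electronic energy at B3LYP-D3/TZVP in the gas phase (above the product as the data set optimised it on its own).

B: Item by item, then. The breaking bond?

A: On C7-O9: the blind forecast of 2.00 Å for C7-O9 at the transition state is 0.10 Å shorter than the calculated value and counts as a hit.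

B: The forming bond?

A: On C3-O9: the forecast of 2.05 Å for C3-O9 is 0.03 Å longer than the calculated value and counts as a hit.

B: The position?

A: On the position of the saddle point: the blind forecast that the transition state would be central holds: the saddle point is central.

B: And the barrier?

A: On the barrier: the blind forecast of 33.0 kcal/mol for the barrier in electronic energy at B3LYP-D3/TZVP in the gas phase (above the reactant as the data set optimised it on its own) lies 14.8 kcal/mol under the calculated value.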